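Start with the ring of six reacting atoms at the saddle point of this step, `O/[CH:1]=[N:5]/[CH:6]=[CH2:8].C=[CH2:7]>>C=[CH:7][CH:1](O)/[N:5]=[CH:6]\[CH3:8]`. Walk round it: C1, N5, C6, C8, H7, C7, and back to C1. What has to change along that ring? Compare the two sides of the drawing. The C1-C7 bond forms, so the second molecule ends up joined to the carbon that carries the hydroxyl group. H7 changes carbon: the C7-H7 bond breaks and the C8-H7 bond forms. Around the rest of the ring, C1-N5 drops to a single bond, C6-N5 rises to a double bond and C8-C6 drops to a single bond.

The saddle point and the minima on both sides were optimised at B3LYP-D3(BJ)/def2-SVP, and each other level you meet in this case is a single point on those geometries. Two questions stand open. How high is this saddle point? And how far does that number differ from level to level?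

One convention before any number: barriers are counted from the separated molecules; unless something else is named they are given in electronic energy, in the gas phase, at B3LYP-D3(BJ)/def2-SVP. For this saddle point the calculation gives a 41.5 kcal/mol barrier in electronic energy above the separated molecules at B3LYP-D3(BJ)/def2-SVP in the gas phase.

Take the next level, and you get a 47.0 kcal/mol barrier in electronic energy above the separated molecules at B3LYP/def2-SVP//B3LYP-D3(BJ)/def2-SVP in the gas phase. And what does the dispersion term contribute? At B3LYP-D3(BJ)/def2-SVP, in electronic energy, the D3(BJ) dispersion term lowers the barrier, counted from the separated molecules, by 5.5 kcal/mol.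

The remaining level, again a single point, yields a 47.5 kcal/mol barrier in electronic energy above the separated molecules at M06-2X/def2-TZVP//B3LYP-D3(BJ)/def2-SVP in the gas phase. How large is the shift against the level of the geometry? Going from B3LYP-D3(BJ)/def2-SVP to M06-2X/def2-TZVP//B3LYP-D3(BJ)/def2-SVP, in electronic energy in the gas phase, raises the barrier, counted from the separated molecules, by 6.0 kcal/mol.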